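Question: for the addition of `C[C:6](=[O:8])O` to `C#[C:5][O:1]O` that gives `C#CO[C@@](C)(O)OO`, how high is the barrier, and how far have the changing bonds come at the saddle point?

The forecaster thought at once of a four-centre exchange between the carbonyl group of the acid and the single bond from oxygen to the alkynyl carbon. The drawn structures say which bonds are involved. C6-O1 forms, O8-C5 forms, and O1-C5 breaks. C6-O8 drops to a single bond. The four reacting atoms C6, O8, C5 and O1 make up a ring of four atoms at the transition state.

The forecaster reasoned that a ring this small would be costly to build. It reasoned that the incoming oxygen would have to approach the alkynyl carbon from the side that the leaving oxygen still holds. The forecaster judged an alkynyl carbon to be a poor site for such a displacement, and it thought that the triple bond would do nothing much for positive character growing there. The forecaster held that the carbonyl oxygen of a carboxylic acid would be a weak nucleophile. The forecaster pictured the product as a saturated carbon with three oxygen substituents that had given up its carbonyl double bond. From all this a demanding barrier was expected. The forecaster concluded that the transition state should be late. It expected the breaking bond at the alkynyl carbon to be stretched a long way, and it expected the forming bond there to be somewhat shorter than the breaking one.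

Now the geometry. The calculation gives C6-O1 at 1.88 Å and O8-C5 at 1.47 Å and O1-C5 at 1.52 Å at the transition state. For the two bonds at C5, O1-C5 at the transition state, 1.52 Å, is longer than O8-C5, 1.47 Å. A word on terms: by bond order is meant the Wiberg bond order in the IAO basis, by charge the IAO charge, at B3LYP-D3(BJ)/def2-SVP on the data set's geometries. On how far each bond has come: O8-C5 has made 71% of its change in bond order at the transition state, and C6-O1 has made 41% of its change in bond order. For the breaking bond, O1-C5 has made 37% of its change in bond order. For the carbonyl bond the calculation gives C6-O8 with a bond order of 1.08. Over the set, the three forming and breaking bonds have made 50% of their change in bond order on average.

The question of height remains. On conventions: energies are given in electronic energy at B3LYP-D3/TZVP in the gas phase, unless something else is named, and a barrier is counted from the separate reactants, each as the data set optimised it on its own. The energies are the RGD1 data set's own, at B3LYP-D3/TZVP; the set assigned the saddle point to this reaction with a trained classifier and reports no path followed from it at a DFT level; bond orders and charges are ours, at B3LYP-D3(BJ)/def2-SVP on the data set's geometries. The calculation gives a barrier of 50.7 kcal/mol in electronic energy at B3LYP-D3/TZVP in the gas phase (above the separate reactants, each as the data set optimised it on its own). Between the two sides it gives a reaction energy of -3.7 kcal/mol in electronic energy at B3LYP-D3/TZVP in the gas phase (between the molecules of the two sides, each as the data set optimised it on its own). For the back reaction it gives a reverse barrier of 54.4 kcal/mol in electronic energy at B3LYP-D3/TZVP in the gas phase (above the product as the data set optimised it on its own).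

The verdicts come item by item. On the height: the blind forecast of 54.0 kcal/mol for the barrier in electronic energy at B3LYP-D3/TZVP in the gas phase (above the separate reactants, each as the data set optimised it on its own) came out 3.3 kcal/mol too high. On the look of the saddle point: the blind forecast that the transition state would be late does not hold: the transition state is central. On the forming bond at the alkynyl carbon: the blind forecast of 1.90 Å for O8-C5 at the transition state came out 0.43 Å too long. On the breaking bond: the forecast of 2.00 Å for O1-C5 came out 0.48 Å too long.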